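`C[C:2](=[C:9](O)O)/[C:6](C)=[CH:1]\C`

A: C9 carries two hydroxyl groups and is doubly bonded to C2, which bears a methyl group. Next to C2 stands C6 with a methyl group of its own, and C6 is doubly bonded to C1, which carries a methyl group and a hydrogen. The step as drawn is `C[C:2](=[C:9](O)O)/[C:6](C)=[CH:1]\C>>C[C:2]1=[C:6](C)[CH:1](C)[C:9]1(O)O`.

B: Which bonds change?

A: C9-C1 forms. C9-C2 drops to a single bond, C6-C1 drops to a single bond, and C2-C6 rises to a double bond. The product has a ring of four carbon atoms, with both hydroxyl groups on C9. At the saddle point the reacting atoms form a ring of four atoms.

B: Where was that saddle point found?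

A: The saddle point and the minima on both sides were optimised at B3LYP-D3(BJ)/def2-SVP in gas phase. Every other level here is a single point on those geometries.

B: Then two questions stay open. What does B3LYP/def2-SVP do to the barrier, and what does M06-2X/def2-TZVP do to it? And how is a barrier counted?

A: Barriers are counted from the minimum at the reactant end of the path; unless something else is named they are given in electronic energy, in the gas phase, at B3LYP-D3(BJ)/def2-SVP.

B: Start with the first of the two.

A: In the calculation, going from B3LYP-D3(BJ)/def2-SVP to B3LYP/def2-SVP//B3LYP-D3(BJ)/def2-SVP, in electronic energy in the gas phase, moves the barrier, counted from the minimum at the reactant end of the path, by 0.3 kcal/mol, which counts as about the same.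

B: Now the second.

A: For the second single point, going from B3LYP-D3(BJ)/def2-SVP to M06-2X/def2-TZVP//B3LYP-D3(BJ)/def2-SVP, in electronic energy in the gas phase, raises the barrier, counted from the minimum at the reactant end of the path, by 4.2 kcal/mol.

B: And the barriers themselves, level by level?

A: By the computed energies, keeping the structures of the saddle point and of the minima on both sides as B3LYP-D3(BJ)/def2-SVP gave them, the barrier in electronic energy above the minimum at the reactant end of the path in the gas phase is 43.4 kcal/mol at B3LYP-D3(BJ)/def2-SVP, 43.6 kcal/mol at B3LYP/def2-SVP and 47.6 kcal/mol at M06-2X/def2-TZVP.

B: What do the two ends of the path give, level by level?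

A: The calculation finds a reaction energy of 5.9 kcal/mol in electronic energy between the minima at the two ends of the path at B3LYP-D3(BJ)/def2-SVP in the gas phase. The first single point gives a reaction energy of 5.2 kcal/mol in electronic energy between the minima at the two ends of the path at B3LYP/def2-SVP//B3LYP-D3(BJ)/def2-SVP in the gas phase. The second gives a reaction energy of 4.7 kcal/mol in electronic energy between the minima at the two ends of the path at M06-2X/def2-TZVP//B3LYP-D3(BJ)/def2-SVP in the gas phase.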